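A forecaster looking at these structures would think first of a ring coming apart to give off carbon dioxide. Which structures? Here is the reaction on the board: `C[C@:4]1(c2ccccc2Cl)[CH2:3][C:9](=O)[O:5]1>>C[C:4](c1ccccc1Cl)=[CH2:3].O=[C:9]=[O:5]`. The reactant `C[C@:4]1(c2ccccc2Cl)[CH2:3][C:9](=O)[O:5]1` holds a four-membered ring with one oxygen in it, and the products are the alkene `[CH2:3]=[C:4](C)c1ccccc1Cl` and carbon dioxide, `O=[C:9]=[O:5]`. Read the labels with me. C4 carries a methyl group and an ortho-chlorinated phenyl group, C3 is the methylene of the ring, and C9 is the carbonyl carbon, joined to O5. You can see that C3-C9 and C4-O5 break. You can also see that C3-C4 rises to a double bond and that O5-C9 rises to a double bond.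

Now cover the rest of the page and think the way the forecaster did. What should happen at C4 as its bond to O5 stretches? The forecaster reasoned that positive character there would be stabilised by the phenyl ring and by the methyl group. And the other end? The forecaster reasoned that the oxygens would happily hold the negative charge as C9 relaxed toward linear carbon dioxide. From this it expected C4-O5 to be stretched well beyond a bond, and it expected C3-C9 to remain partly bonded. How high should the climb be? The forecaster reasoned that opening the small ring should lower the barrier, and that the benzylic stabilisation should lower it further. And where on the path should the saddle point lie? The forecaster judged that both bonds would be substantially but incompletely broken, and that the carbon dioxide fragment would be only partly linear. It expected a transition state placed centrally between reactant and products.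

Now open the calculation and take the items one at a time. What happens to the ring bond at the carbonyl carbon? In the optimised structures you have C3-C9 measuring 1.52 Å at the reactant end of the path, and then C3-C9 measuring 1.74 Å at the transition state. The forecast of 1.92 Å for C3-C9 came out 0.18 Å too long. Turn now to the bond at the other end of the ring, with C4-O5 measuring 1.48 Å at the reactant end of the path, and then C4-O5 measuring 2.23 Å at the transition state. The forecast of 2.20 Å for C4-O5 came out 0.03 Å too short, which counts as a hit.

You need one more scale for the look of the saddle point. By bond order is meant the Wiberg bond order in the IAO basis, by charge the IAO charge, at B3LYP-D3(BJ)/def2-SVP. How far has each bond come? The saddle point carries C3-C9 with a bond order of 0.61 at the transition state and C4-O5 with a bond order of 0.16. Beside these you read C3-C4 with a bond order of 1.23 and O5-C9 with a bond order of 1.47. C3-C9 has covered 36% of the way to its product bond order, and C4-O5 has covered 82% of the way to its product bond order. On average the two breaking bonds stand at 59% of their change in bond order. The blind forecast that the transition state would be central holds: the saddle point is central. What of the route as a whole? The path runs in one stage.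

That leaves the energy. Barriers are counted from the minimum at the reactant end of the path; unless something else is named they are given in electronic energy, in the gas phase, at ωB97M-V/def2-TZVP//B3LYP-D3(BJ)/def2-SVP. Ask what the whole step is worth, and you meet a reaction energy of -7.6 kcal/mol in electronic energy between the minima at the two ends of the path at ωB97M-V/def2-TZVP//B3LYP-D3(BJ)/def2-SVP in the gas phase. Then ask how high the pass is: the calculation gives a 40.9 kcal/mol barrier in electronic energy above the minimum at the reactant end of the path at ωB97M-V/def2-TZVP//B3LYP-D3(BJ)/def2-SVP in the gas phase. The blind forecast of 33.0 kcal/mol for the barrier in electronic energy above the minimum at the reactant end of the path at ωB97M-V/def2-TZVP//B3LYP-D3(BJ)/def2-SVP in the gas phase came out 7.9 kcal/mol too low.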